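`[F:6][C:9][F:2].CC[C:1]#[C:7]OC`

Bonds to make: C9-C1 and C9-C7, in `[F:6][C:9][F:2].CC[C:1]#[C:7]OC>>CC[C:1]1=[C:7](OC)[C@:9]1([F:6])[F:2]`. Nothing is drawn as breaking. C1-C7 is drawn triple on the left and double on the right. Reading the labels: C9 carries the two fluorines, F6 and F2, and on the left it has no other bond at all. C1 carries the ethyl group and C7 the methoxy group. Both new bonds end on C9, and C1 and C7 stay bonded to each other, so a ring closes. The product holds a three-membered ring with one double bond in it.

The step drawn here, read from left to right, is an addition of a singlet carbene to an alkyne (a cyclopropene forms).

Two separate molecules go in and one comes out. Note to self, the open questions: how high is the saddle point above the complex? When I write "the barrier" of this step, which number do I mean? Does the height stay put when vibrations and heat enter the count? Does it move when the low modes are handled another way, or when the reference state changes? And where does the path end? Take them in order, one kind of energy at a time, from the bottom rung of the ladder.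

What follows is electronic energy at ωB97M-V/def2-TZVP on geometries from B3LYP-D3(BJ)/def2-SVP in the gas phase wherever nothing else is named, with each barrier counted from the complex of the two partners. In the calculation the saddle point stands at a 7.4 kcal/mol barrier in electronic energy above the complex of the two partners at ωB97M-V/def2-TZVP//B3LYP-D3(BJ)/def2-SVP in the gas phase.

Next rung: this step has a 7.4 kcal/mol barrier in electronic energy with zero-point energy above the complex of the two partners at ωB97M-V/def2-TZVP//B3LYP-D3(BJ)/def2-SVP in the gas phase.

Thermal corrections bring the next one, with a 6.5 kcal/mol barrier in enthalpy above the complex of the two partners at ωB97M-V/def2-TZVP//B3LYP-D3(BJ)/def2-SVP in the gas phase.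

Then the saddle point carries a 9.5 kcal/mol barrier in free energy (harmonic, 1 atm) above the complex of the two partners at ωB97M-V/def2-TZVP//B3LYP-D3(BJ)/def2-SVP in the gas phase. Going from electronic energy to free energy (harmonic, 1 atm) at B3LYP-D3(BJ)/def2-SVP in the gas phase raises the barrier, counted from the complex of the two partners, by 2.1 kcal/mol.

Now change how the low modes are treated: the step has an 8.8 kcal/mol barrier in free energy (low modes after Grimme, 1 atm) above the complex of the two partners at ωB97M-V/def2-TZVP//B3LYP-D3(BJ)/def2-SVP in the gas phase. Going from electronic energy to free energy (low modes after Grimme, 1 atm) at B3LYP-D3(BJ)/def2-SVP in the gas phase raises the barrier, counted from the complex of the two partners, by 1.4 kcal/mol.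

The standard state of a free energy for dissolved species is the fixed reference concentration at which every species is taken to stand. Switching to the molar reference, the harmonic route gives a 9.5 kcal/mol barrier in free energy (harmonic, 1 M) above the complex of the two partners at ωB97M-V/def2-TZVP//B3LYP-D3(BJ)/def2-SVP in the gas phase. The low-mode route on that reference gives an 8.8 kcal/mol barrier in free energy (low modes after Grimme, 1 M) above the complex of the two partners at ωB97M-V/def2-TZVP//B3LYP-D3(BJ)/def2-SVP in the gas phase.

Last, where the step leads. The step has a -55.2 kcal/mol reaction energy in electronic energy between the minima at the two ends of the path at ωB97M-V/def2-TZVP//B3LYP-D3(BJ)/def2-SVP in the gas phase. The path shows a -57.8 kcal/mol reaction energy in electronic energy between the minima at the two ends of the path at B3LYP-D3(BJ)/def2-SVP in the gas phase.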